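The bonds to make and break, named by their labels, stand in `C/[N:1]=[N+:8](\[C:3]#N)[N-:6]C>>C/[N:1]=[N:8]/[N:6](C)[C:3]#N`: N6-C3 forms and N8-C3 breaks. The class of this step gathers steps that start from one molecule, drawn from two public data sets and recomputed at one level, in each of which, as here, a carbon-nitrogen bond forms and a carbon-nitrogen bond breaks. The class takes in which changing bonds share an atom and leaves out all else in a structure; in size the members go up to 9 non-hydrogen atoms.

The reactant is an open chain of three nitrogens, N1, N8 and N6, with a methyl group at each end. N1 is doubly bonded to N8 and bears one of the methyl groups. N8, the middle atom, has three neighbours: N1, N6 and C3, the carbon of a cyano group, and it carries the formal positive charge. N6 is singly bonded to N8, bears the second methyl group and carries the formal negative charge. C3 is singly bonded to N8 and triply bonded to the cyano nitrogen.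

The atoms at the heart of the step are N8, C3 and N6. C3 starts on the middle nitrogen, and N6 is the neighbouring atom in the chain. The step needs one molecule and no partner: the cyano group changes its point of attachment from the middle nitrogen to the end nitrogen, and it is held through C3 on both sides.

What is new in the product `C/[N:1]=[N:8]/[N:6](C)[C:3]#N` is the N6-C3 bond. N6 now bears a methyl group and the cyano group as well as N8, and N8 has two neighbours, N1 and N6. Both formal charges are gone. Reactant and product are isomers.

The two barriers told here count from the minimum at the reactant end of the path; in this class one molecule passes through the saddle point; all at B3LYP-D3(BJ)/def2-SVP, geometries and harmonic frequencies too, as an ideal gas at 298.15 K and 1 atm. To the electronic barrier are added the changes in zero-point energy and thermal enthalpy and the entropy term, which is minus the temperature times the change in entropy. The electronic barrier of this step, 36.7 kcal/mol, becomes 35.2 kcal/mol in free energy: the correction amounts to -1.5 kcal/mol. -0.1 kcal/mol is the entropy term by itself: translation and nearly all rotation of the single molecule carry through to the saddle point unchanged. Over 49 counted steps of the class: a median correction of -1.8 kcal/mol, -3.2 kcal/mol to -1.0 kcal/mol for four in five; this step's correction lies inside that range. The rule to carry over: electronic barrier less 1.8 kcal/mol gives the barrier in free energy, within 1.4 kcal/mol for at least four in five counted steps. On this step the rule predicts 34.9 kcal/mol, the calculation finds 35.2 kcal/mol, 0.3 kcal/mol away, inside the margin.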